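The question is which bonds the step `CN1[CH2:9][C:2](c2cc(F)cc(F)c2)=[C:1](C)[CH2:4]1>>Cn1[cH:9][c:2](-c2cc(F)cc(F)c2)[c:1](C)[cH:4]1.[H][H]` makes and breaks, and what two calculations on one set of geometries give for its barrier. As drawn, from left to right, this step is a loss of dihydrogen from a five-membered ring (a 1,4-elimination across the ring). H9-H4 has to be made, and H9-C9 and C4-H4 have to be broken. The reactant `C[C:1]1=[C:2](c2cc(F)cc(F)c2)[CH2:9]N(C)[CH2:4]1` is a five-membered ring of one nitrogen and four carbons, which run C9, C2, C1, C4 round from the nitrogen, with a double bond drawn between C2 and C1. The nitrogen carries a methyl group. C9 and C4 are the two ring methylene carbons, each bonded to the nitrogen: C9 carries H9 and one further hydrogen, and C4 carries H4 and one further hydrogen. C2, the neighbour of C9, bears a phenyl ring with two fluorine atoms, each meta to the link to C2. C1, the neighbour of C4, bears a methyl group. H9 and H4 stand on carbons joined through the nitrogen, and they leave as one molecule of dihydrogen, `[H][H]`. The other product, `C[c:1]1[cH:4]n(C)[cH:9][c:2]1-c1cc(F)cc(F)c1`, is a pyrrole: C9-C2 rises to a double bond, C1-C4 rises to a double bond, C2-C1 drops to a single bond, and C9 and C4 now each bear one hydrogen. Electronic energies in the gas phase, barriers from the reactant at its lowest located minimum; both levels on geometries from B3LYP-D3(BJ)/def2-SVP. 48.9 kcal/mol at M06-2X/def2-TZVP, 48.0 kcal/mol at ωB97M-V/def2-TZVP: this step's barrier moves by -0.9 kcal/mol between the two. In its class 266 steps are computed alike, median move -1.1 kcal/mol; the middle eight tenths reach from -1.7 kcal/mol to -0.9 kcal/mol: this step lies at the upper edge of that span. Take the barrier at M06-2X/def2-TZVP of a next step computed alike and add the median of its class; the barrier at ωB97M-V/def2-TZVP should lie within 0.6 kcal/mol of that: no fewer than eight of ten counted steps lay within the allowance. This step's own barriers, 48.9 kcal/mol at M06-2X/def2-TZVP and 48.0 kcal/mol at ωB97M-V/def2-TZVP, differ by 0.9 kcal/mol; the sum with the median is 47.8 kcal/mol, 0.2 kcal/mol the distance left: within the allowance. This step is itself among the 266 steps counted.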